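In `Br/[CH:8]=[CH:6]/[CH:7]=[CH2:2].C/[CH:1]=[CH:4]/C=O>>C[C@H:1]1[CH2:2][CH:7]=[CH:6][C@@H:8](Br)[C@@H:4]1C=O`, a bromine atom sits on C8, at one end of the two drawn double bonds, and C2 at the other end is a methylene end with no substituent. In the second reactant a methyl group stands on C1 and a formyl group on C4, the two carbons of the drawn double bond C1-C4. As drawn, from left to right, this step is a Diels-Alder reaction. C2-C1 and C8-C4 form, closing a ring of six atoms: C1, C2, C7, C6, C8 and C4. C2-C7, C6-C8 and C1-C4 each drop to a single bond, and C7-C6 rises to a double bond. The saddle point is exo with respect to the formyl group and s-cis at the carbonyl group on C4, and its reacting atoms form a ring of six atoms.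

The saddle point and the minima on both sides were optimised at B3LYP-D3(BJ)/def2-SVP, and every other level is a single point on those geometries. How high is the barrier at the level of the optimisation? What number does each other level give? Unless something else is named, an energy here is an electronic energy at B3LYP-D3(BJ)/def2-SVP in the gas phase and a barrier is counted from the separated molecules. The starting value is a barrier of 11.7 kcal/mol above the separated molecules, in electronic energy at B3LYP-D3(BJ)/def2-SVP in the gas phase. Two levels keep the density functional of the optimisation and change the basis set. One of them gives a barrier of 11.4 kcal/mol above the separated molecules, in electronic energy at B3LYP-D3(BJ)/6-31G(d)//B3LYP-D3(BJ)/def2-SVP in the gas phase. The other gives a barrier of 16.1 kcal/mol above the separated molecules, in electronic energy at B3LYP-D3(BJ)/def2-TZVP//B3LYP-D3(BJ)/def2-SVP in the gas phase. Three levels change the density functional. The calculation arrives at a barrier of 14.0 kcal/mol above the separated molecules, in electronic energy at M06-2X/6-31G(d)//B3LYP-D3(BJ)/def2-SVP in the gas phase. Next comes a barrier of 15.7 kcal/mol above the separated molecules, in electronic energy at ωB97X-D/def2-SVP//B3LYP-D3(BJ)/def2-SVP in the gas phase. The last of the three gives a barrier of 18.9 kcal/mol above the separated molecules, in electronic energy at ωB97M-V/def2-TZVP//B3LYP-D3(BJ)/def2-SVP in the gas phase.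

Now the reaction energies. The level of the optimisation gives a -41.6 kcal/mol reaction energy between the separate, relaxed molecules of the two sides, in electronic energy at B3LYP-D3(BJ)/def2-SVP in the gas phase. The two levels with a changed basis set give a -41.4 kcal/mol reaction energy between the separate, relaxed molecules of the two sides, in electronic energy at B3LYP-D3(BJ)/6-31G(d)//B3LYP-D3(BJ)/def2-SVP in the gas phase and a -33.3 kcal/mol reaction energy between the separate, relaxed molecules of the two sides, in electronic energy at B3LYP-D3(BJ)/def2-TZVP//B3LYP-D3(BJ)/def2-SVP in the gas phase. Among the levels with a changed density functional, the calculation has a -47.1 kcal/mol reaction energy between the separate, relaxed molecules of the two sides, in electronic energy at M06-2X/6-31G(d)//B3LYP-D3(BJ)/def2-SVP in the gas phase. Then come a -48.3 kcal/mol reaction energy between the separate, relaxed molecules of the two sides, in electronic energy at ωB97X-D/def2-SVP//B3LYP-D3(BJ)/def2-SVP in the gas phase and a -42.2 kcal/mol reaction energy between the separate, relaxed molecules of the two sides, in electronic energy at ωB97M-V/def2-TZVP//B3LYP-D3(BJ)/def2-SVP in the gas phase.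

How far does each barrier lie from the starting value? For the first basis set, going from B3LYP-D3(BJ)/def2-SVP to B3LYP-D3(BJ)/6-31G(d)//B3LYP-D3(BJ)/def2-SVP, in electronic energy in the gas phase, moves the barrier, counted from the separated molecules, by 0.3 kcal/mol: the two values count as about the same. For the second, going from B3LYP-D3(BJ)/def2-SVP to B3LYP-D3(BJ)/def2-TZVP//B3LYP-D3(BJ)/def2-SVP, in electronic energy in the gas phase, raises the barrier, counted from the separated molecules, by 4.4 kcal/mol. Turning to the other density functionals, going from B3LYP-D3(BJ)/def2-SVP to M06-2X/6-31G(d)//B3LYP-D3(BJ)/def2-SVP, in electronic energy in the gas phase, raises the barrier, counted from the separated molecules, by 2.3 kcal/mol. In the same way, going from B3LYP-D3(BJ)/def2-SVP to ωB97X-D/def2-SVP//B3LYP-D3(BJ)/def2-SVP, in electronic energy in the gas phase, raises the barrier, counted from the separated molecules, by 4.0 kcal/mol. For the last level, going from B3LYP-D3(BJ)/def2-SVP to ωB97M-V/def2-TZVP//B3LYP-D3(BJ)/def2-SVP, in electronic energy in the gas phase, raises the barrier, counted from the separated molecules, by 7.2 kcal/mol.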